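What could the forecaster see, and what was hidden? It had the two drawn structures, `N#C[C@H]1CCO1` and `[C-]#[N+][C@H]1CCO1`, the list of bonds that change, and the method. It had no energy, no length and no charge from the calculation.

What do the structures themselves say? In `C1C[C@H:6]([C:5]#[N:3])O1>>C1C[C@H:6]([N+:3]#[C-:5])O1` the cyano group hangs on C6, a ring carbon of a four-membered ring next to the ring oxygen. C5-C6 breaks and N3-C6 forms. The triple bond between C5 and N3 is drawn on both sides, and the ring is drawn unchanged. The three reacting atoms make a ring of three at the transition state.

How did the reasoning go from there to a barrier? The forecaster pictured C6 bridging the cyano group, held weakly by both of its atoms. It reasoned that C6 would carry positive charge there and that the cyanide part would carry negative charge. The forecaster argued that the neighbouring oxygen should help C6 bear that charge, so the barrier should come out below that of a plain alkyl shift. It thought that the small ring would keep C6 from flattening, so that the help would be partial.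

Where on the path should the saddle point lie? The forecaster held that the product would lie above the reactant, so it expected a late transition state. For the distances it expected two stretched partial bonds of like length, with C5-C6 expected to be the shorter.

What has to be known before anything else? The geometry. The calculation starts from C5-C6 measuring 1.47 Å at the reactant end of the path and ends with N3-C6 measuring 1.42 Å at the product end of the path. At the saddle point the calculation gives lengths of 2.07 Å for N3-C6 and 1.97 Å for C5-C6 at the transition state.

How much bonding is left there? A convention is needed: by bond order is meant the Wiberg bond order in the IAO basis, by charge the IAO charge, at B3LYP-D3(BJ)/def2-SVP. The calculation gives a bond order of 0.43 for C5-C6 at the transition state and a bond order of 0.30 for N3-C6. As for the average, the two forming and breaking bonds have made 45% of their change in bond order on average.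

Where does the charge sit? At the outset the calculation gives 0.08 e on C6 at the reactant end of the path and 0.11 e on C5. The saddle point has 0.22 e on C6 at the transition state and -0.14 e on C5.

How high is the climb? On the convention, energies are given in electronic energy at ωB97M-V/def2-TZVP//B3LYP-D3(BJ)/def2-SVP in the gas phase, unless something else is named, and a barrier is counted from the minimum at the reactant end of the path. The calculation gives a barrier of 52.7 kcal/mol in electronic energy above the minimum at the reactant end of the path at ωB97M-V/def2-TZVP//B3LYP-D3(BJ)/def2-SVP in the gas phase. The two ends are separated by a reaction energy of 15.4 kcal/mol in electronic energy between the minima at the two ends of the path at ωB97M-V/def2-TZVP//B3LYP-D3(BJ)/def2-SVP in the gas phase. As for the course, the path runs in one stage.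

Now the guesses, one at a time. On the height: the blind forecast of 55.0 kcal/mol for the barrier in electronic energy above the minimum at the reactant end of the path at ωB97M-V/def2-TZVP//B3LYP-D3(BJ)/def2-SVP in the gas phase came out 2.3 kcal/mol too high. On the place of the saddle point: the blind forecast that the transition state would be late does not hold: the saddle point is central. On the new bond: the blind forecast of 1.90 Å for N3-C6 at the transition state came out 0.17 Å too short. On the old bond: the forecast of 1.85 Å for C5-C6 came out 0.12 Å too short, which counts as a hit.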